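Look at the two structures before anything else. In `C/[CH:7]=[N+:3](/C)[O-:8]` the carbon C7 carries a methyl group and a hydrogen, N3 carries a methyl group and the formal positive charge, and O8 carries the formal negative charge. In `C[C:1]#[CH:9]` the carbon C9 bears only a hydrogen, whereas C1 bears a methyl group. Which bonds must be made? C7-C9 forms and O8-C1 forms, so a ring of five atoms closes, and you arrive at `C[C@H:7]1[N:3](C)[O:8][C:1](C)=[CH:9]1`.

How high would you put the climb with no computer at hand? The forecaster reasoned that neither the alkyne nor the methyl groups of its partner offer any strong orbital matching that could ease the approach. It reasoned that the linear alkyne should have to bend considerably on the way up. For the energy of the whole step, the forecaster argued that two pi bonds are traded for two sigma bonds. It thought that turning a triple bond into a double bond should release a good deal of energy, and it expected the weak nitrogen-oxygen single bond of the ring to take some of that back.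

Now you need a convention for the energies: barriers are counted from the separated molecules; unless something else is named they are given in electronic energy, in the gas phase, at M06-2X/def2-TZVP//B3LYP-D3(BJ)/def2-SVP. For this saddle point the calculation gives a barrier in electronic energy above the separated molecules at M06-2X/def2-TZVP//B3LYP-D3(BJ)/def2-SVP in the gas phase that comes to 16.1 kcal/mol. On the height of the climb, the blind forecast of 16.0 kcal/mol for the barrier in electronic energy above the separated molecules at M06-2X/def2-TZVP//B3LYP-D3(BJ)/def2-SVP in the gas phase lies 0.1 kcal/mol under the calculated value and counts as a hit. The blind forecast of -40.0 kcal/mol for the reaction energy in electronic energy between the separate, relaxed molecules of the two sides at M06-2X/def2-TZVP//B3LYP-D3(BJ)/def2-SVP in the gas phase lies 6.7 kcal/mol over the calculated value.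

From where else can you count? The two molecules can settle into a complex on their way to reaction, and from that zero the same saddle point shows a barrier in electronic energy above the complex of the two partners at M06-2X/def2-TZVP//B3LYP-D3(BJ)/def2-SVP in the gas phase that comes to 20.9 kcal/mol. At the geometry's own level, counted from the complex of the two partners the barrier in electronic energy at B3LYP-D3(BJ)/def2-SVP in the gas phase is 7.3 kcal/mol higher than counted from the separated molecules. One caution: in a basis of this size each partner borrows the other's basis functions once the two are close, which lowers the complex and the transition state by a few kcal/mol against the separated molecules (basis-set superposition).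

What do other levels make of the same geometries? Set side by side, on the geometries optimised at B3LYP-D3(BJ)/def2-SVP, the saddle point's and those of the minima on both sides, the barrier in electronic energy above the separated molecules in the gas phase comes to 9.9 kcal/mol at B3LYP-D3(BJ)/def2-SVP, 14.6 kcal/mol at B3LYP-D3(BJ)/def2-TZVP, 8.6 kcal/mol at PBE0-D3(BJ)/def2-SVP, 10.2 kcal/mol at ωB97M-V/def2-SVP and 16.1 kcal/mol at M06-2X/def2-TZVP. Take the basis set by itself: set against B3LYP-D3(BJ)/def2-SVP, B3LYP-D3(BJ)/def2-TZVP//B3LYP-D3(BJ)/def2-SVP raises the barrier, counted from the separated molecules, by 4.7 kcal/mol, both in electronic energy in the gas phase. With another functional, set against B3LYP-D3(BJ)/def2-SVP, PBE0-D3(BJ)/def2-SVP//B3LYP-D3(BJ)/def2-SVP lowers the barrier, counted from the separated molecules, by 1.3 kcal/mol, both in electronic energy in the gas phase. With yet another, set against B3LYP-D3(BJ)/def2-SVP, ωB97M-V/def2-SVP//B3LYP-D3(BJ)/def2-SVP moves the barrier, counted from the separated molecules, by 0.3 kcal/mol, which counts as about the same, both in electronic energy in the gas phase.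

And a surrounding medium? For the first model, going from the gas phase to a conductor-like polarizable continuum model of toluene at B3LYP-D3(BJ)/def2-SVP, in electronic energy, raises the barrier, counted from the separated molecules, by 2.4 kcal/mol. For the second, going from the gas phase to a conductor-like polarizable continuum model of acetonitrile at B3LYP-D3(BJ)/def2-SVP, in electronic energy, raises the barrier, counted from the separated molecules, by 4.4 kcal/mol.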